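`C[N:3]([O:9][CH3:6])[C:1](N)=O`

C6-N3 has to form and C6-O9 has to break: what does that demand of the atoms in `C[N:3]([O:9][CH3:6])[C:1](N)=O>>C[N+:3]([O-:9])([C:1](N)=O)[CH3:6]`, and how high is the barrier of this step? In this step, as in every member of its class, a carbon-nitrogen bond forms and a carbon-oxygen bond breaks; the members are steps that start from one molecule, all from two public data sets and recomputed here. For the class it counts which bonds change and which of them share an atom, nothing else in the molecule; no member has more than 10 non-hydrogen atoms.

The reactant is a urea with two different nitrogen atoms. C1 is the carbonyl carbon, bonded to the carbonyl oxygen, to an unsubstituted amino group and to N3. N3 is the substituted nitrogen: besides C1 it bears a methyl group and the oxygen O9, three single bonds in all, and it has no formal charge. O9 has two single bonds, one to N3 and one to the methyl carbon C6, and these two atoms make up the methoxy group on N3. N3, O9 and C6 form an open chain with O9 in the middle, and C6 has O9 as its one neighbour other than hydrogen. Reactant and product are isomers. In the product C6-N3 is the new bond: N3 bears two methyl groups, C1 and O9, and has a formal plus charge, while O9 is bonded to N3 alone and has a formal minus charge.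

In this class one molecule passes through the saddle point; level, geometries and harmonic frequencies: B3LYP-D3(BJ)/def2-SVP; an ideal gas, 298.15 K, 1 atm; barriers count from the minimum at the reactant end of the path. A Gibbs free energy of activation adds to the electronic barrier the changes in zero-point energy, thermal enthalpy and, times minus the temperature, entropy. In electronic energy the barrier is 73.6 kcal/mol, in free energy 72.2 kcal/mol: this step's correction comes to -1.4 kcal/mol. The class is counted over 111 steps: their median correction is -1.6 kcal/mol, and four in five of them fall between -2.4 kcal/mol and -0.5 kcal/mol; the step told here lies inside that range. To estimate a further step of this class, take 1.6 kcal/mol off its electronic barrier and expect to be within 1.1 kcal/mol, as for at least four in five counted steps. Checked on this step itself: 72.0 kcal/mol from the rule, 72.2 kcal/mol from the calculation, a distance of 0.2 kcal/mol, inside the margin.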